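Which bonds have to be made and broken in `[CH:2]#[N+:6][NH-:4].C[C:9](c1ncco1)=[O:1]>>C[C@:9]1(c2ncco2)[NH:4][N:6]=[CH:2][O:1]1`, and what barrier does the calculation give for this step?

As drawn, from left to right, this step is a 1,3-dipolar cycloaddition of a nitrile imine to a carbonyl group.

Two bonds have to be made, C2-O1 and N4-C9, and no bond is broken. The nitrile imine is a chain of three heavy atoms: C2, which carries one hydrogen, is triple-bonded to N6, and N6 is singly bonded to N4, which also carries one hydrogen. N6 bears the formal positive charge and N4 the formal negative charge. The other reactant is a ketone: its carbonyl carbon C9 is double-bonded to O1 and carries a methyl group and an oxazole ring, attached through the ring carbon that lies between the ring's nitrogen and oxygen. In the product, C2-N6 is a double bond, O1-C9 drops to a single bond, and both formal charges are gone. O1, C2, N6, N4 and C9 make up a five-membered ring. C9 carries four different substituents, O1, N4, the methyl group and the oxazole ring, and is drawn as a stereocentre with one configuration.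

Every structure stays as optimised in the gas phase; a solvent model changes the energy alone; all barriers rest on electronic energies from B3LYP-D3(BJ)/def2-SVP; each barrier stands above the separated molecules. This step's barrier is 5.8 kcal/mol in the gas phase and 8.7 kcal/mol in a conductor-like polarizable continuum model of acetonitrile: the change of medium shifts the barrier by +2.9 kcal/mol. With 54 steps of this class counted, the median of the shifts is +2.9 kcal/mol, and +1.8 kcal/mol to +4.0 kcal/mol is the span of eight in ten; this step is one of the counted; it lies within that span. As for a further step of this class, the estimate of the barrier in the conductor-like model of acetonitrile is the value in the gas phase plus 2.9 kcal/mol, the margin being 1.1 kcal/mol, the span's greatest distance from the median; the margin is as wide as the shift scatters in the class and says nothing of a model's accuracy. For the step at hand, 5.8 kcal/mol plus 2.9 kcal/mol gives 8.7 kcal/mol, the very value computed in the conductor-like model of acetonitrile, to the tenth; without the 2.9 kcal/mol of the rule the gap is 2.9 kcal/mol.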